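`C[C:9]1=[N+:6]([O-:8])CCC1.C/[CH:3]=[CH:1]/C(F)(F)F`

The reactant end of the path holds two molecules, and C9-C3 and O8-C1 are still to form. The reaction as drawn is `C[C:9]1=[N+:6]([O-:8])CCC1.C/[CH:3]=[CH:1]/C(F)(F)F>>C[C@:9]12CCC[N:6]1[O:8][C@H:1](C(F)(F)F)[C@H:3]2C`.

One molecule is a five-membered ring. N6, the ring nitrogen, carries a formal positive charge, and O8, bonded to N6 alone, carries a formal negative one. N6 is double-bonded to C9, and C9 also bears a methyl group and a ring methylene. The other molecule is a trans alkene with a double bond between C3 and C1: C3 bears a methyl group, C1 bears a trifluoromethyl group, and each of these two carbons carries one hydrogen.

Reading across the arrow, two bonds form: C9-C3 and O8-C1. C9-N6 drops to a single bond, and C3-C1 drops to a single bond. In the drawn product N6, O8, C1, C3 and C9 stand in a new ring, the formal charges are gone, and C9, C1 and C3 are stereocentres.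

The step drawn here, read from left to right, is a 1,3-dipolar cycloaddition of a nitrone to an alkene. The transition state of this step has the endo shape. Endo and exo go by the alkene's methyl group here, and not by its trifluoromethyl group.

Now the calculation comes in. Here the level is B3LYP-D3(BJ)/def2-SVP in the gas phase, energies are told in electronic energy and a barrier is measured from the complex of the two partners, save where something else is named, and the charges are IAO charges and the bond orders are of Wiberg's kind, in the IAO basis. Along the path the bonds change in one stage.

Where do C9 and C3, and O8 and C1, stand near the start of the stretch in which the bonds change? At 4% of the stretch of the path in which the bonds change, the electronic energy at B3LYP-D3(BJ)/def2-SVP in the gas phase is 10.4 kcal/mol above the complex of the two partners, with C9-C3 at 2.78 Å (bond order 0.05), O8-C1 at 2.49 Å (0.07).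

Where does the transition state lie on the path? 55% of the stretch of the path in which the bonds change lies before the transition state.

How far have the two forming bonds come at the transition state? Early or late is judged here by the bond orders: on average the two forming bonds have come 43% of their way at the transition state (early under 40%, late over 60%), which makes it central; the place on the way, in per cent of the stretch, is a second measure.

How high is the barrier? The calculation finds a barrier of 22.4 kcal/mol above the complex of the two partners, in electronic energy at B3LYP-D3(BJ)/def2-SVP in the gas phase. Beside it stands a barrier of 24.8 kcal/mol above the complex of the two partners, in electronic energy at ωB97M-V/def2-TZVP//B3LYP-D3(BJ)/def2-SVP in the gas phase.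

Which lengths and bond orders do C9-C3 and O8-C1 have at the point of that height? At 55% of the stretch of the path in which the bonds change, the electronic energy at B3LYP-D3(BJ)/def2-SVP in the gas phase is 22.4 kcal/mol above the complex of the two partners, with C9-C3 at 2.16 Å (bond order 0.43), O8-C1 at 2.02 Å (0.40). From the point at 55% of that stretch the energy has 32.3 kcal/mol yet to fall to the minimum at the product end of the path. The calculation gives a reaction energy that comes to -9.9 kcal/mol between the minima at the two ends of the path, in electronic energy at B3LYP-D3(BJ)/def2-SVP in the gas phase.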